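`CO[B:2](OC)[CH2:7]/[CH:8]=[CH:6]/Cl.C[CH:5]=[O:1]`

Two methoxy groups sit on B2, a chlorine on C6 and a methyl group on C5 in the step drawn as `CO[B:2](OC)[CH2:7]/[CH:8]=[CH:6]/Cl.C[CH:5]=[O:1]>>CO[B:2](OC)[O:1][C@H:5](C)[C@@H:6](Cl)[CH:8]=[CH2:7]`. As drawn, from left to right, this step is an allylboration of an aldehyde. The left side holds two molecules. The first is a dimethyl ester of a boronic acid, in which a chain of three carbons is attached to B2 through the methylene carbon C7 and runs on through C8 to C6. Its double bond lies between C8 and C6, and C7 and the chlorine are drawn trans across it. The second molecule is acetaldehyde, whose carbonyl group joins C5 to O1. The right side holds one molecule, a borate ester in which B2 bears three oxygens, O1 among them. Two bonds are new on that side: C6-C5, which joins the chlorine-bearing end of the chain to the former carbonyl carbon, and B2-O1, which joins boron to the former carbonyl oxygen. One bond is gone: C7-B2, which held the other end of the chain on boron. C8-C7 rises to a double bond, giving a vinyl group on C6. C6-C8 drops to a single bond, and O1-C5 drops to a single bond. C5 and C6 are both stereocentres in the product, each drawn with a defined configuration. In this class two molecules become one; everything here is at B3LYP-D3(BJ)/def2-SVP in the gas phase, the geometries and harmonic frequencies too; both reaction energies are taken between the separate, relaxed molecules of the two sides, the reactant side's energy being taken off the product side's; each species counts as an ideal gas at 1 atm, 298.15 K. In electronic energy the reaction energy is -46.2 kcal/mol, in free energy -29.4 kcal/mol: this step's correction comes to +16.8 kcal/mol. +13.5 kcal/mol is the entropy term by itself: two freely moving molecules have become one, which trades translation and rotation for vibration; the rest of the correction, +3.3 kcal/mol, is zero-point energy and thermal enthalpy. Over 22,021 computed steps of every class in which two molecules become one (up to 28 non-hydrogen atoms), around a median of +18.1 kcal/mol, four in five of the corrections lie from +16.1 kcal/mol to +19.7 kcal/mol; without a class to go by, the estimate is the electronic reaction energy plus 18.1 kcal/mol, give or take 2.0 kcal/mol. That count is mostly of cycloadditions, though, and a whole class of any kind can lie outside its margin, often at about 15 kcal/mol. In this class by itself 98 steps are counted: a median correction of +16.9 kcal/mol, with four in five from +15.9 kcal/mol to +18.5 kcal/mol; this step lies inside that range. The finer rule puts the reaction energy in free energy of a further step of the class at its electronic reaction energy plus 16.9 kcal/mol, margin 1.6 kcal/mol, that range's farthest reach from its median; a margin here is on the correction alone, not on the reaction energy's own accuracy. On this step, by the count of molecules alone, -46.2 kcal/mol plus 18.1 kcal/mol gives -28.1 kcal/mol, 1.3 kcal/mol from the computed -29.4 kcal/mol: inside the count's margin of 2.0 kcal/mol. By the class's median, -46.2 kcal/mol plus 16.9 kcal/mol, the estimate for this step is -29.3 kcal/mol: a gap of 0.1 kcal/mol to the computed -29.4 kcal/mol, inside the class's margin of 1.6 kcal/mol; the nearer estimate is the class's.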